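Which bonds change in the step `c1cncc([CH2:8][C:3][Cl:6])c1>>c1cncc(/[CH:8]=[CH:3]\[Cl:6])c1`, and what sits at its reacting atoms? Cl6 sits on C3, and C8, the neighbouring carbon, carries a pyridine ring, joined at a ring carbon with one ring carbon between it and the ring nitrogen. As drawn, from left to right, this step is a 1,2-shift of hydrogen in a singlet carbene. On the left stands the chlorocarbene `[Cl:6][C:3][CH2:8]c1cccnc1`: C3 has two bonds, to Cl6 and to C8, and C8 is a methylene carbon holding H8 and a second hydrogen. On the right stands the chloroalkene `[Cl:6]/[CH:3]=[CH:8]\c1cccnc1`, with Cl6 and the ring cis across the carbon-carbon double bond. H8 passes from C8 to C3. H8-C3 is the new bond, and H8-C8 breaks. C8-C3 rises to a double bond. Each reaction energy is taken between the reactant and the product, each at its lowest located minimum; all energies are electronic energies in the gas phase; one set of geometries, optimised at B3LYP-D3(BJ)/def2-SVP, serves both levels. At M06-2X/def2-TZVP this step's reaction energy is -62.8 kcal/mol; at ωB97M-V/def2-TZVP it is -59.7 kcal/mol, a shift of +3.1 kcal/mol. In this class, with 117 steps counted, the shift has a median of +2.5 kcal/mol, eight of ten from +1.8 kcal/mol to +3.1 kcal/mol; among those counted, this step lies at the upper end of that span. For a further step of this class, the class's rule gives that step's reaction energy at ωB97M-V/def2-TZVP as the one at M06-2X/def2-TZVP plus 2.5 kcal/mol, give or take 0.7 kcal/mol (how far that span reaches from its median); such a margin covers the move from one level to the other and says nothing of the error left at the second. Applied to this step, the rule turns -62.8 kcal/mol into -60.3 kcal/mol (plus 2.5 kcal/mol), against -59.7 kcal/mol at ωB97M-V/def2-TZVP, a gap of 0.6 kcal/mol, inside the margin.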